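The two reactants are `CC[CH:8]=[N+:5]=[N-:9]` and `C[C:3]([N+](=O)[O-])=[CH2:2]`. In the diazo compound the carbon C8 carries an ethyl group and one hydrogen and is drawn with a double bond to N5, which bears the formal positive charge. N5 is in turn drawn with a double bond to the terminal N9, the atom with the formal negative charge. In the nitroalkene the carbon C3 carries a methyl group and the nitro group, while its neighbour C2 is an unsubstituted methylene end. The product `CC[C@@H:8]1[N:5]=[N:9][C@:3](C)([N+](=O)[O-])[CH2:2]1` is a ring of five atoms in which C8 is joined to C2 and N9 to C3, so two bonds form: C8-C2 is a new bond, and N9-C3 is a new bond as well. As drawn, C8-N5 drops to a single bond and C2-C3 drops to a single bond. The nitrogen pair stays double in the drawing. The methylene end thus meets the carbon end of the diazo unit, and the carbon that holds both the methyl and the nitro group meets the terminal nitrogen. At the transition state the reacting atoms C8, N5, N9, C3 and C2 form a ring of five atoms.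

The drawings leave several things open. How high is the barrier? Where on the path does the transition state lie? Do the two new bonds close side by side, or one after the other?

To answer these questions the path is followed from the reactant end to the product end, and two conventions are needed. On the energies: energies are given in electronic energy at B3LYP-D3(BJ)/def2-SVP in the gas phase, unless something else is named, and a barrier is counted from the complex of the two partners. On the bonds: by bond order is meant the Wiberg bond order in the IAO basis.

The place to look at the start of the stretch is the pair of gaps that must close, one between the two carbon ends and one between nitrogen and the substituted carbon. In the calculation, at 1% of the stretch of the path in which the bonds change the electronic energy at B3LYP-D3(BJ)/def2-SVP in the gas phase is 3.2 kcal/mol above the complex of the two partners, with C8-C2 at 2.62 Å (bond order 0.09), N9-C3 at 2.77 Å (0.04).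

The next thing to locate is the top of the energy profile. According to the computed path, the transition state lies at 34% of the stretch of the path in which the bonds change. The climb to that point comes out as a barrier of 8.7 kcal/mol in electronic energy above the complex of the two partners at B3LYP-D3(BJ)/def2-SVP in the gas phase. A single-point energy on the same geometries yields a barrier of 10.7 kcal/mol in electronic energy above the complex of the two partners at ωB97M-V/def2-TZVP//B3LYP-D3(BJ)/def2-SVP in the gas phase.

Beyond the top, the same two contacts are inspected again, now at a point toward the product end, where the ring atoms stand closer to their final places. The optimised path shows that at 74% of the stretch of the path in which the bonds change the electronic energy at B3LYP-D3(BJ)/def2-SVP in the gas phase is 12.3 kcal/mol below the complex of the two partners, with C8-C2 at 1.62 Å (bond order 0.92), N9-C3 at 2.04 Å (0.57).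

The remaining question concerns the sequence of the two ring-closing bonds, and it is settled by following each bond order over the whole stretch. As for that sequence, along the path C8-C2 changes before N9-C3.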